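The bonds to make and break in `C[CH2:2][O:1][NH:8]C#N>>C[CH2:2][N@H+:8](C#N)[O-:1]`: C2-N8 forms, C2-O1 breaks. The steps classed with this one are steps that start from one molecule, taken from two public data sets and computed anew; they share one pattern of bonds with it: a carbon-nitrogen bond forms and a carbon-oxygen bond breaks. In the steps of one class the same bonds change and the same ones share an atom; the members have at most 10 non-hydrogen atoms.

The starting material is a small open-chain molecule with an ethoxy group and a cyano group on one nitrogen. Read along the chain from the methyl end: the methyl carbon, then the methylene carbon C2, then O1, then N8, then the cyano carbon with its triple bond to the terminal nitrogen. C2 carries the methyl group, two hydrogens and O1. O1 has two neighbours, C2 and N8. N8 has three: O1, the cyano carbon and one hydrogen. Every atom in this drawing is free of formal charge, and the molecule has no ring. The two bonds that change share C2, and their other ends, O1 and N8, are neighbours in the chain. In the product the new bond is C2-N8. N8 now bears four different groups, namely the ethyl group, the cyano group, one hydrogen and O1, and it is drawn with a formal positive charge and a defined configuration. O1 now bears N8 alone and is drawn with a formal negative charge.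

In this class one molecule passes through the saddle point; level, geometries and harmonic frequencies: B3LYP-D3(BJ)/def2-SVP; an ideal gas, 298.15 K, 1 atm; barriers count from the minimum at the reactant end of the path. From electronic to Gibbs free energy a barrier adds three changes: zero-point energy, thermal enthalpy, and entropy times minus the temperature. In free energy the barrier of this step reads 78.3 kcal/mol, in electronic energy 80.2 kcal/mol: they differ by the correction, -1.9 kcal/mol. 111 steps of the class are counted: their median correction is -1.6 kcal/mol, and four of five run from -2.4 kcal/mol to -0.5 kcal/mol; this step's correction lies inside that range. With only the electronic barrier of a further step in hand: take off 1.6 kcal/mol, keep 1.1 kcal/mol as margin; at least four of five counted steps lay inside. Here: 78.6 kcal/mol with the median correction, 78.3 kcal/mol by the calculation: 0.3 kcal/mol apart, inside the margin.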